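Which bonds change when the two molecules in `[CH:9]#[N+:2][CH2-:8].COc1cccc([C:3]#[CH:6])c1>>COc1cccc([C:3]2=[CH:6][CH:9]=[N:2][CH2:8]2)c1` meet, and how high is the barrier of that step?

Two bonds have to be made, C9-C6 and C8-C3, and no bond has to be broken outright. As drawn, from left to right, this step is a 1,3-dipolar cycloaddition of a nitrile ylide to an alkyne.

Take the two molecules in turn. The ylide `[CH:9]#[N+:2][CH2-:8]` is a chain of three heavy atoms. C9, at one end, bears a single hydrogen and is joined to N2 by a triple bond. N2 stands in the middle and carries a formal positive charge. C8, at the other end, bears two hydrogens and carries a formal negative charge. The molecule has no substituent beyond these hydrogens, and its two formal charges cancel.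

The alkyne `COc1cccc([C:3]#[CH:6])c1` has its triple bond between C3 and C6. C6 is the terminal carbon and bears one hydrogen. C3 bears a phenyl ring, and that ring carries a methoxy group in the meta position relative to C3.

The two ends of the ylide take up the two alkyne carbons. C9 bonds to C6, the carbon with the hydrogen, and C8 bonds to C3, the carbon with the aryl ring.

The product `COc1cccc([C:3]2=[CH:6][CH:9]=[N:2][CH2:8]2)c1` holds a new five-membered ring, closed by C9-C6 and C8-C3, with one nitrogen in it. In that ring C6-C3 is a double bond, C9 and N2 share a double bond, and the formal charges are gone. C3 now bears three carbons and no hydrogen.

Both barriers count from the separated molecules, at B3LYP-D3(BJ)/def2-SVP, with geometries and harmonic frequencies of that level, as ideal gases at 298.15 K and 1 atm each; in this class two molecules meet at the saddle point. Added here are the changes in zero-point energy and thermal enthalpy and the entropy term, which is minus the temperature times the change in entropy. The barrier goes from 6.1 kcal/mol in electronic energy to 18.0 kcal/mol in free energy: by +11.9 kcal/mol. The entropy term alone comes to +11.3 kcal/mol: at the saddle point two molecules move as one unit, and free motion has turned into vibration. 31 reactions counted for the class: a median correction of +12.4 kcal/mol, four in five between +11.3 kcal/mol and +13.9 kcal/mol; here it lies inside that range. For a further reaction of the class: its electronic barrier plus 12.4 kcal/mol, margin 1.5 kcal/mol: enough in at least four of five counted reactions. For this reaction the sum is 18.5 kcal/mol, the computed barrier 18.0 kcal/mol: a gap of 0.5 kcal/mol, inside the margin.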